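A: In `N[C@H:7]1[NH:2][C:4](=O)[C@H:8]1N>>N/[CH:7]=[CH:8]\N.O=[C:4]=[NH:2]`, what has to happen at C8-C4, C7-N2, C7-C8 and N2-C4, and how high is the barrier of this step?

B: What changes in this step is this: a carbon-carbon bond breaks, a carbon-nitrogen bond breaks, a carbon-carbon single bond becomes a double bond and a carbon-nitrogen single bond becomes a double bond; the class of this step holds steps that start from one molecule, taken from two public data sets and computed anew, that share one pattern of such changes with it. In the steps of one class the same bonds change and the same ones share an atom; the members have at most 9 non-hydrogen atoms. The reactant is one molecule, a four-membered ring of C7, N2, C4 and C8, and this ring is a cyclic amide. C4 is the carbonyl carbon, doubly bonded to its oxygen and singly bonded to N2 and C8. N2 is the ring nitrogen, and it bears one hydrogen. C7 stands between N2 and C8 and bears an amino group and one hydrogen. C8 stands between C4 and C7 and bears the other amino group and one hydrogen. The two bonds that break, C8-C4 and C7-N2, share no atom, and two molecules come out of the step. In one product, C7-C8 rises to a double bond; C7 and C8 each bear an amino group and one hydrogen, and the two amino groups are drawn on the same side of that double bond. In the other product, N2-C4 rises to a double bond, C4 bears double bonds to N2 and to oxygen, and N2 bears one hydrogen. At the saddle point, the reacting atoms form a ring of four atoms. The two barriers told here count from the minimum at the reactant end of the path; in this class one molecule passes through the saddle point; all at B3LYP-D3(BJ)/def2-SVP, geometries and harmonic frequencies too, as an ideal gas at 298.15 K and 1 atm. To the electronic barrier are added the changes in zero-point energy and thermal enthalpy and the entropy term, which is minus the temperature times the change in entropy. In electronic energy the barrier is 27.8 kcal/mol, in free energy 26.6 kcal/mol: this step's correction comes to -1.2 kcal/mol. Four in five of 77 counted steps of the class show a correction from -4.7 kcal/mol to -2.2 kcal/mol, median -3.5 kcal/mol; this step's correction lies over that range. On a further step of the class take 3.5 kcal/mol off the electronic barrier and keep a margin of 1.3 kcal/mol: that held in at least four of five counted steps. The rule's answer for this step is 24.3 kcal/mol, the calculated barrier 26.6 kcal/mol; they part by 2.3 kcal/mol: outside the margin.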